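Which bonds have to break, which have to change, and how high is the barrier of this step?

Start with the reaction as drawn: `CCC/C(C)=[C:7]1/[CH2:4][C:2](=O)[O:9]1>>CCCC(C)=[C:7]=[CH2:4].O=[C:2]=[O:9]`. The step drawn here, read from left to right, is a loss of carbon dioxide from a 4-alkylidene beta-lactone to an allene.

C4-C2 breaks and O9-C7 breaks; no bond forms between atoms that were unbonded in the reactant. Now look at what carries those bonds. The reactant holds a four-membered ring made of C2, C4, C7 and O9. C2 is the carbonyl carbon of the ring: it bears a doubly bonded oxygen outside the ring and has single bonds to C4 and O9. C4 is a methylene carbon with two hydrogens, and it links C2 to C7. C7 has single bonds to C4 and O9, and a double bond outside the ring to a carbon that bears a methyl group and a propyl chain.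

In the allene, C4-C7 rises to a double bond, which gives C7 two double bonds and makes C4 a methylene end. In carbon dioxide, C2-O9 rises to a double bond, which gives C2 two doubly bonded oxygens.

B3LYP-D3(BJ)/def2-SVP, gas phase, for energies, geometries and harmonic frequencies alike; in this class one molecule passes through the saddle point, and both barriers count from the reactant at its lowest located minimum. To the electronic barrier is added the change in zero-point energy, the energy that a molecule's vibrations keep even at absolute zero. This step's barrier is 44.4 kcal/mol in electronic energy and 41.8 kcal/mol with zero-point energy: a correction of -2.6 kcal/mol. Four in five of 60 counted steps of the class show a correction from -3.3 kcal/mol to -2.7 kcal/mol, median -3.0 kcal/mol; this step's correction lies over that range. For a further step of the class: its electronic barrier less 3.0 kcal/mol, margin 0.3 kcal/mol: enough in at least four of five counted steps. The rule's answer for this step is 41.4 kcal/mol, the calculated barrier 41.8 kcal/mol; they part by 0.4 kcal/mol: outside the margin.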